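The bonds we have to make, in `CO[C:7]1=[CH:3][CH:4]=[CH:6]C1.c1coc(C[CH:9]=[O:2])n1>>CO[C@:7]12C[C@H:6]([CH:4]=[CH:3]1)[C@@H:9](Cc1ncco1)[O:2]2`, are C6-C9 and C7-O2. Let us read the two partners on the board. The diene `CO[C:7]1=[CH:3][CH:4]=[CH:6]C1` is a five-membered ring: C7 carries the methoxy group, C6 stands at the other end of the diene, and the ring methylene joins C6 to C7. The heterodienophile `[O:2]=[CH:9]Cc1ncco1` brings the carbonyl C9-O2, and C9 carries a methylene linked to the oxazole ring. As drawn, from left to right, this step is a hetero-Diels-Alder reaction of a diene with a heterodienophile.

Now we do the bookkeeping on the way to the product `CO[C@@:7]12[CH:3]=[CH:4][C@@H:6](C1)[C@@H:9](Cc1ncco1)[O:2]2`. C3-C7 drops to a single bond, C6-C4 drops to a single bond, C9-O2 drops to a single bond, and C4-C3 rises to a double bond. The saddle point and the minima on both sides are optimised at B3LYP-D3(BJ)/def2-SVP. At the saddle point the reacting atoms form a ring of six atoms, and its shape is exo. Every other level we bring in is a single point on those same structures.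

So we have three questions for the board. How high is this saddle point at each level? What does each level give for the reaction energy? And how far does each barrier stand from the one at the level of the optimisation?

Unless the sentence names something else, read every energy as electronic energy at B3LYP-D3(BJ)/def2-SVP in the gas phase and every barrier as measured from the separated molecules. Our starting number is a barrier that comes to 8.0 kcal/mol in electronic energy above the separated molecules at B3LYP-D3(BJ)/def2-SVP in the gas phase. We begin with a level that shares its basis set with the optimisation and uses another functional, and there the calculation reaches a barrier that comes to 5.7 kcal/mol in electronic energy above the separated molecules at PBE0-D3(BJ)/def2-SVP//B3LYP-D3(BJ)/def2-SVP in the gas phase. Next we return to the functional of the optimisation with another basis set, which brings us a barrier that comes to 12.9 kcal/mol in electronic energy above the separated molecules at B3LYP-D3(BJ)/def2-TZVP//B3LYP-D3(BJ)/def2-SVP in the gas phase. Staying with that basis set and changing the functional, we write down a barrier that comes to 14.6 kcal/mol in electronic energy above the separated molecules at M06-2X/def2-TZVP//B3LYP-D3(BJ)/def2-SVP in the gas phase. The remaining level on our list has both its own functional and its own basis set, and it yields a barrier that comes to 12.9 kcal/mol in electronic energy above the separated molecules at ωB97X-D/6-311+G(d,p)//B3LYP-D3(BJ)/def2-SVP in the gas phase.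

Now we turn to the product side, with the levels in the same order. We start from a reaction energy that comes to -13.0 kcal/mol in electronic energy between the separate, relaxed molecules of the two sides at B3LYP-D3(BJ)/def2-SVP in the gas phase. The next entry on the board is a reaction energy that comes to -21.0 kcal/mol in electronic energy between the separate, relaxed molecules of the two sides at PBE0-D3(BJ)/def2-SVP//B3LYP-D3(BJ)/def2-SVP in the gas phase. Beside it we write a reaction energy that comes to -6.6 kcal/mol in electronic energy between the separate, relaxed molecules of the two sides at B3LYP-D3(BJ)/def2-TZVP//B3LYP-D3(BJ)/def2-SVP in the gas phase. Then comes a reaction energy that comes to -14.6 kcal/mol in electronic energy between the separate, relaxed molecules of the two sides at M06-2X/def2-TZVP//B3LYP-D3(BJ)/def2-SVP in the gas phase. The list closes with a reaction energy that comes to -14.2 kcal/mol in electronic energy between the separate, relaxed molecules of the two sides at ωB97X-D/6-311+G(d,p)//B3LYP-D3(BJ)/def2-SVP in the gas phase.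

That leaves our third question, and we set each level against the level of the optimisation. To begin, in electronic energy in the gas phase, the change from B3LYP-D3(BJ)/def2-SVP to PBE0-D3(BJ)/def2-SVP//B3LYP-D3(BJ)/def2-SVP lowers the barrier, counted from the separated molecules, by 2.3 kcal/mol. Next, in electronic energy in the gas phase, the change from B3LYP-D3(BJ)/def2-SVP to B3LYP-D3(BJ)/def2-TZVP//B3LYP-D3(BJ)/def2-SVP raises the barrier, counted from the separated molecules, by 4.9 kcal/mol. Then, in electronic energy in the gas phase, the change from B3LYP-D3(BJ)/def2-SVP to M06-2X/def2-TZVP//B3LYP-D3(BJ)/def2-SVP raises the barrier, counted from the separated molecules, by 6.6 kcal/mol. Finally, in electronic energy in the gas phase, the change from B3LYP-D3(BJ)/def2-SVP to ωB97X-D/6-311+G(d,p)//B3LYP-D3(BJ)/def2-SVP raises the barrier, counted from the separated molecules, by 4.9 kcal/mol.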